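Notes to self on a carbon shift across a nitrogen-oxygen bond. What the forecaster could see: the two drawn structures, the list of bonds that change, the method and the medium, and the questions asked. What it could not see: any number from the calculation, no energy, no length, no bond order.

The structures. The reactant is `CC(O)[NH:4][O:9][CH2:1]O` and the product is `C[C@H](O)[N@@H+:4]([O-:9])[CH2:1]O`. C1 is the methylene carbon that carries a hydroxyl group. In the reactant it hangs on O9, and O9 is bonded to N4. In the product C1 is bonded to N4, while O9 remains on N4 and is drawn with a negative formal charge against a positive one on N4. So C1-N4 forms and C1-O9 breaks, and the carbon moves from one neighbour atom to the other. The carbon bearing the methyl and the other hydroxyl group stays on N4 throughout.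

The forecast. The forecaster reasoned that separated charges with nothing around them to stabilise them should make the product costly. It reasoned that the saddle point should therefore lie on the product side of the path. The forecaster pictured C1 bridging N4 and O9 at stretched distances, with the migrating carbon expected to be partly cation-like. It thought that the hydroxyl group on C1 would ease the passage somewhat by lone-pair donation. The forecaster argued that the cyclic arrangement and the strength of the bond to oxygen should still make the migration expensive. From a product-side saddle point it inferred that the new bond to nitrogen should already be fairly short, while the bond to oxygen should be stretched beyond its usual length.

Now the calculation, geometry to begin with. The breaking bond starts out with C1-O9 measuring 1.42 Å at the reactant end of the path. At the optimised saddle point the same bond appears with C1-O9 measuring 1.96 Å at the transition state. On that distance, the forecast of 2.05 Å for C1-O9 came out 0.09 Å too long, which counts as a hit. The forming bond comes with C1-N4 measuring 1.91 Å, and it ends with C1-N4 measuring 1.50 Å at the product end of the path. The blind forecast of 1.90 Å for C1-N4 at the transition state came out 0.01 Å too short, which counts as a hit.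

How far have the bonds come at that point? A convention is needed for this: by bond order is meant the Wiberg bond order in the IAO basis, by charge the IAO charge, at B3LYP-D3(BJ)/def2-SVP. The saddle point has a bond order of 0.40 for C1-N4 at the transition state and a bond order of 0.32 for C1-O9. In terms of progress, C1-N4 stands at 44% of its change in bond order, and C1-O9 stands at 70% of its change in bond order. Averaged over both, the two forming and breaking bonds have made 57% of their change in bond order on average. Where that puts the saddle point on the path: the blind forecast that the transition state would be late does not hold: the saddle point is central.

Charges, each beside its starting value. O9 goes from a charge of -0.35 e on O9 at the reactant end of the path to a charge of -0.60 e on O9 at the transition state. N4 goes from a charge of -0.26 e on N4 at the reactant end of the path to a charge of -0.16 e on N4 at the transition state. C1 has a charge of 0.17 e on C1 at the reactant end of the path and a charge of 0.17 e on C1 at the transition state.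

Energies come next, and the convention for them: unless something else is named, an energy here is an electronic energy at ωB97M-V/def2-TZVP on geometries from B3LYP-D3(BJ)/def2-SVP in the gas phase, and a barrier is counted from the minimum at the reactant end of the path. Between the end points the computed path has a reaction energy of 17.3 kcal/mol in electronic energy between the minima at the two ends of the path at ωB97M-V/def2-TZVP//B3LYP-D3(BJ)/def2-SVP in the gas phase. The climb to the saddle point comes out as a barrier of 70.7 kcal/mol in electronic energy above the minimum at the reactant end of the path at ωB97M-V/def2-TZVP//B3LYP-D3(BJ)/def2-SVP in the gas phase. As for the height, the blind forecast of 48.0 kcal/mol for the barrier in electronic energy above the minimum at the reactant end of the path at ωB97M-V/def2-TZVP//B3LYP-D3(BJ)/def2-SVP in the gas phase came out 22.7 kcal/mol too low.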